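How high is the barrier for this ruthenium step? Before any energy comes into it, we begin with the drawing.

`[Ru:3]<-1([Cl:1])(=[CH:5]c2ccc(F)cc2)([Cl:6])(<-[CH2:4]=[CH:2]1[C@H](C)[C@@H](O)[C@H]1CC[C@@H]2[C@]1(C(C(=O)C2)=C)O)<-[C]1N(C)C(C)=C(N1C)C>>[Ru:3]1([C@@H:2]([C@H](C)[C@H]([C@@H]2[C@@]3(O)[C@H](CC(=O)C3=C)CC2)O)[CH2:4][C@H:5]1c1ccc(cc1)F)([Cl:1])([Cl:6])<-[C]1N(C)C(C)=C(N1C)C`

Look at the metal first. In the starting complex Ru3 bears a tetramethyl imidazolylidene carbene and two chloride ligands. Ru3 also holds C5 by a double bond, and C5 is a benzylidene carbon bearing a para-fluorophenyl group. The remaining ligand is the alkene C2-C4, held side-on. C4 is a terminal methylene, and C2 carries a side chain with a methyl branch and a secondary alcohol, ending in a fused bicyclic hydroxy ketone with an exocyclic methylene. That chain only rides along, and the action lies at the metal.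

The step is a cycloaddition of a bound alkene to a ruthenium-carbon double bond. As drawn, C5-C4 forms; the side-on hold of the alkene gives way to a bond from C2 to Ru3. The product is a ruthenacyclobutane made of Ru3, C2, C4 and C5.

Now for what the drawing leaves open. Does C4 stay away from the metal once the ring has formed? Though it is not drawn, at the end C4 is in contact with Ru3. Which spin state applies? The complex was taken as a singlet at all three points.

Both geometries and energies were produced by OrbMol v2, a neural network potential; OrbMol v2 aims to copy ωB97M-V/def2-TZVPD, and a small network taught at this level on similar steps corrected geometries and energies alike.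

Begin with the new bond. C5-C4 is 2.07 Å at the transition state and 1.57 Å in the second minimum. Next comes the alkene itself. C2-C4 goes from 1.35 Å in the first minimum to 1.41 Å at the saddle point and to 1.59 Å in the second minimum. Then we turn to the contacts on the metal. Ru3-C2 is 2.14 Å at the saddle point and 1.95 Å in the second minimum. At the saddle point Ru3-C4 is 2.27 Å, in the second minimum 2.20 Å. Ru3-C5 is 1.82 Å in the first minimum, 1.86 Å in the transition structure and 1.96 Å in the second minimum. What do the chloride ligands do meanwhile? In the first minimum the angle Cl1-Ru3-Cl6 is 166°, at the transition state 168°, in the second minimum 173°.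

The measure is gas-phase electronic energy, from the first minimum.

The answer to the question is a climb of 2.0 kcal/mol to the saddle point.

The barrier is that of one starting conformer.

The second minimum has a barrier that comes to 5.5 kcal/mol for the way back. Counted from the start, the final form is 3.5 kcal/mol lower. Zero-point energy is left out of the electronic energies. One barrier of the step, forward or back, lies near the error of the method.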